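A: In `COc1cccc([C:2](=[S:3])[O:1][c:9]2ccccc2)c1>>COc1cccc([C:2]([S:3][c:9]2ccccc2)=[O:1])c1`, the bond C9-S3 forms and the bond C9-O1 breaks.

B: What does C9 belong to, and what happens at C2?

A: C9 is the ring carbon of the phenyl group that moves. On the left of the arrow it is bonded to O1, on the right to S3, and both of these atoms sit on C2, which also carries the ring with the methoxy group. O1-C2 rises to a double bond and C2-S3 drops to a single bond.

B: And the name of the step?

A: The step drawn here, read from left to right, is a 1,3 shift of an aryl group from oxygen to sulfur in O-aryl thiono compounds.

B: Where do the structures come from?

A: The saddle point and the minima on both sides were optimised at B3LYP-D3(BJ)/def2-SVP, in gas phase. Every other level here is a single point on those structures.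

B: Then two questions stay open. How high is the barrier at the level of the optimisation, and how far does the number differ at each other level?

A: Unless something else is named, an energy here is an electronic energy at B3LYP-D3(BJ)/def2-SVP in the gas phase and a barrier is counted from the reactant at its lowest located minimum. For this step, the calculation gives a 42.0 kcal/mol barrier in electronic energy above the reactant at its lowest located minimum at B3LYP-D3(BJ)/def2-SVP in the gas phase. The same structures yield a reaction energy of -9.4 kcal/mol in electronic energy between the reactant and the product, each at its lowest located minimum at B3LYP-D3(BJ)/def2-SVP in the gas phase.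

B: Now take B3LYP/6-31G(d). What are the two numbers there?

A: The single points come to a 41.4 kcal/mol barrier in electronic energy above the reactant at its lowest located minimum at B3LYP/6-31G(d)//B3LYP-D3(BJ)/def2-SVP in the gas phase. For the two minima they give a reaction energy of -8.9 kcal/mol in electronic energy between the reactant and the product, each at its lowest located minimum at B3LYP/6-31G(d)//B3LYP-D3(BJ)/def2-SVP in the gas phase. Going from B3LYP-D3(BJ)/def2-SVP to B3LYP/6-31G(d)//B3LYP-D3(BJ)/def2-SVP, in electronic energy in the gas phase, moves the barrier, counted from the reactant at its lowest located minimum, by 0.6 kcal/mol: the two values count as about the same.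

B: Next, ωB97X-D/def2-SVP, which keeps the basis set of the optimisation. What comes out for the step?

A: Here the saddle point stands at a 46.1 kcal/mol barrier in electronic energy above the reactant at its lowest located minimum at ωB97X-D/def2-SVP//B3LYP-D3(BJ)/def2-SVP in the gas phase. The two minima are separated by a reaction energy of -9.2 kcal/mol in electronic energy between the reactant and the product, each at its lowest located minimum at ωB97X-D/def2-SVP//B3LYP-D3(BJ)/def2-SVP in the gas phase. Going from B3LYP-D3(BJ)/def2-SVP to ωB97X-D/def2-SVP//B3LYP-D3(BJ)/def2-SVP, in electronic energy in the gas phase, raises the barrier, counted from the reactant at its lowest located minimum, by 4.1 kcal/mol.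

B: And with the same name of functional and the basis set changed, at ωB97X-D/6-311+G(d,p)?

A: That level gives a 43.5 kcal/mol barrier in electronic energy above the reactant at its lowest located minimum at ωB97X-D/6-311+G(d,p)//B3LYP-D3(BJ)/def2-SVP in the gas phase. For the two minima it has a reaction energy of -11.1 kcal/mol in electronic energy between the reactant and the product, each at its lowest located minimum at ωB97X-D/6-311+G(d,p)//B3LYP-D3(BJ)/def2-SVP in the gas phase. Going from B3LYP-D3(BJ)/def2-SVP to ωB97X-D/6-311+G(d,p)//B3LYP-D3(BJ)/def2-SVP, in electronic energy in the gas phase, raises the barrier, counted from the reactant at its lowest located minimum, by 1.5 kcal/mol.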